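`COc1cccc[n:7]1.C1CC[CH:2]([Br:1])C1`

Let me start with the groups. A methoxy group sits on the ring carbon next to N7. N7 is a ring atom of a six-membered ring and carries nothing else. C2 is a ring atom of a five-membered carbon ring. It carries Br1 and one hydrogen, and two methylene groups flank it. Here is the step as drawn: `COc1cccc[n:7]1.C1CC[CH:2]([Br:1])C1>>COc1cccc[n+:7]1[CH:2]1CCCC1.[Br-:1]`. On the right N7 bears a formal plus charge and Br1 stands alone as bromide. So N7-C2 forms and C2-Br1 breaks. That makes two bonds that change: one forms, one breaks.

The step drawn here, read from left to right, is a Menshutkin-type alkylation of an azine at nitrogen by an alkyl halide.

From these structures the forecaster pictured N7 attacking C2 from the side opposite Br1. It reasoned that the displacement would run through a single transition state in one smooth stage. The forecaster thought bromide a good leaving group and expected C2-Br1 to change ahead of N7-C2. It argued that two neutral partners would have to separate charge. The forecaster reasoned that this cost would push the transition state toward the product side. It expected a late transition state. The forecaster expected the methoxy group beside N7 and the methylene groups beside C2 to add to the barrier.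

Now I want numbers, and I fix the ground rules: the level is B3LYP-D3(BJ)/ma-def2-SVP (with p functions on hydrogen) in a conductor-like polarizable continuum model of acetonitrile and the energies are given in electronic energy, unless something else is named; a barrier is counted from the complex of the two partners; the geometries were optimised in that medium too. For the bonds, bond orders are Wiberg bond orders in the IAO basis and charges are IAO charges.

I walk the path from the reactant end. I watch C2 and its two partners, N7 and Br1. 26% into the stretch of the path in which the bonds change, the electronic energy at B3LYP-D3(BJ)/ma-def2-SVP (with p functions on hydrogen) in a conductor-like polarizable continuum model of acetonitrile stands at 14.2 kcal/mol above the complex of the two partners; N7-C2 is 2.66 Å long (bond order 0.07), C2-Br1 is 2.50 Å long (0.59).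

Where does the transition state lie? The transition state lies at 44% of the stretch of the path in which the bonds change. The blind forecast that the transition state would be late does not hold: judged by how far the bond changes have come at the transition state, 41% on average (under 40% early, over 60% late), the transition state is central; the per cent of the stretch says where it lies on the way, which is another measure.

How high is the climb? The calculation gives a barrier of 21.1 kcal/mol in electronic energy above the complex of the two partners at ωB97M-V/def2-TZVP//B3LYP-D3(BJ)/ma-def2-SVP (with p functions on hydrogen) in a conductor-like polarizable continuum model of acetonitrile. On the path itself I have a barrier of 16.3 kcal/mol in electronic energy above the complex of the two partners at B3LYP-D3(BJ)/ma-def2-SVP (with p functions on hydrogen) in a conductor-like polarizable continuum model of acetonitrile. The blind forecast of 27.0 kcal/mol for the barrier in electronic energy above the complex of the two partners at B3LYP-D3(BJ)/ma-def2-SVP (with p functions on hydrogen) in a conductor-like polarizable continuum model of acetonitrile lies 10.7 kcal/mol over the calculated value.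

Do N7-C2 and C2-Br1 change at one moment or one after the other? The blind forecast that C2-Br1 would change before N7-C2 along the path holds: along the path N7-C2 lags behind C2-Br1. I commit to that and take each bond alone. C2-Br1 is half changed at 36% of the stretch of the path in which the bonds change. For the new bond, N7-C2 is half changed at 67% of that stretch.

I go back to the same three atoms, N7, C2 and Br1. 50% into the stretch of the path in which the bonds change, the electronic energy at B3LYP-D3(BJ)/ma-def2-SVP (with p functions on hydrogen) in a conductor-like polarizable continuum model of acetonitrile stands at 16.0 kcal/mol above the complex of the two partners; N7-C2 is 2.36 Å long (bond order 0.25), C2-Br1 is 2.80 Å long (0.26).

The point at 50% of that stretch is not the path's end: its energy stands 34.2 kcal/mol above the minimum at the product end of the path. The step as a whole comes with a -18.2 kcal/mol reaction energy in electronic energy between the minima at the two ends of the path at B3LYP-D3(BJ)/ma-def2-SVP (with p functions on hydrogen) in a conductor-like polarizable continuum model of acetonitrile.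

How many stages does the path have? The blind forecast that the path would run in one stage holds: the path has a single stage.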